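Two bonds have to be made in `CC(=O)[CH:1]=[N+:2]=[N-:8].C1CC[C:7](=[S:5])CC1>>CC(=O)[C@H:1]1[N:2]=[N:8][C:7]2(CCCCC2)[S:5]1`: C1-S5 and N8-C7. C1-N2 drops to a single bond, and S5-C7 drops to a single bond as well. The new ring of the product holds five atoms, C1, N2, N8, C7 and S5. C7 stays a member of its six-membered ring, and the carbonyl group stays on C1.

The step drawn here, read from left to right, is a 1,3-dipolar cycloaddition of a diazo compound to a thiocarbonyl group.

Two questions are open. How high is the saddle point between the separated molecules and the ring? And what happens to that height when one kind of energy replaces another?

In the calculation the transition state has its reacting atoms in a ring of five atoms, and the carbonyl group on C1 is s-cis to the reacting C1-N2 double bond. Every height needs a reference, and this one comes first: unless something else is named, an energy here is an electronic energy at ωB97M-V/def2-TZVP on geometries from B3LYP-D3(BJ)/def2-SVP in the gas phase and a barrier is counted from the separated molecules. Passing the transition state then costs a barrier of 10.2 kcal/mol at ωB97M-V/def2-TZVP//B3LYP-D3(BJ)/def2-SVP in the gas phase, in electronic energy, above the separated molecules.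

What does the first correction do to this figure? Zero-point energy is the vibrational energy that a molecule keeps even in its lowest vibrational state. With that term the step has a barrier of 11.3 kcal/mol at ωB97M-V/def2-TZVP//B3LYP-D3(BJ)/def2-SVP in the gas phase, in electronic energy with zero-point energy, above the separated molecules.

Enthalpy is the next kind to place. The step now shows a barrier of 10.8 kcal/mol at ωB97M-V/def2-TZVP//B3LYP-D3(BJ)/def2-SVP in the gas phase, in enthalpy, above the separated molecules.

Where does free energy put the same saddle point? The step stands at a barrier of 24.6 kcal/mol at ωB97M-V/def2-TZVP//B3LYP-D3(BJ)/def2-SVP in the gas phase, in free energy (harmonic, 1 atm), above the separated molecules. How does this compare with the bare electronic figure? The barrier, counted from the separated molecules, rises by 14.4 kcal/mol when free energy (harmonic, 1 atm) takes the place of electronic energy at B3LYP-D3(BJ)/def2-SVP in the gas phase.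

The treatment of the low modes is the next thing to vary. With that change the step has a barrier of 25.2 kcal/mol at ωB97M-V/def2-TZVP//B3LYP-D3(BJ)/def2-SVP in the gas phase, in free energy (low modes after Grimme, 1 atm), above the separated molecules.

One variation remains, the standard state. In the harmonic treatment the step comes to a barrier of 22.7 kcal/mol at ωB97M-V/def2-TZVP//B3LYP-D3(BJ)/def2-SVP in the gas phase, in free energy (harmonic, 1 M), above the separated molecules. With the low modes treated as before, the step comes to a barrier of 23.3 kcal/mol at ωB97M-V/def2-TZVP//B3LYP-D3(BJ)/def2-SVP in the gas phase, in free energy (low modes after Grimme, 1 M), above the separated molecules.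

Where does the step lead?

The path has a reaction energy of -20.1 kcal/mol at ωB97M-V/def2-TZVP//B3LYP-D3(BJ)/def2-SVP in the gas phase, in electronic energy, between the minima at the two ends of the path.

The path also has a reaction energy of -12.5 kcal/mol at B3LYP-D3(BJ)/def2-SVP in the gas phase, in electronic energy, between the minima at the two ends of the path.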